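Trust nothing that cannot be read off the drawing. Start at the reactant end of the path, where the two molecules are still the ones drawn on the left: `C[N-:9][N+:1]#[C:5]C1CC1.C[N:7]=[CH2:2]>>C[N:9]1[N:1]=[C:5](C2CC2)[N:7](C)[CH2:2]1`. One partner, `C[N-:9][N+:1]#[C:5]C1CC1`, is a chain of three atoms: N9 carries a methyl group and the formal negative charge, N1 in the middle carries the formal positive charge, and C5, triply bonded to N1, carries the cyclopropyl ring. The other partner, `[CH2:2]=[N:7]C`, has N7, with its methyl group, doubly bonded to C2, a methylene end.

As drawn, from left to right, this step is a 1,3-dipolar cycloaddition of a nitrile imine to an imine.

Two bonds form: C5-N7 and N9-C2. The molecule on the right of the arrow has a ring of five atoms: N9, N1, C5, N7 and C2. C5-N1 is drawn triple on the left and double on the right. N7-C2 drops to a single bond. In the drawn ring, C5 is bonded to N1, N7 and the cyclopropyl ring, and C2 stands between N7 and N9. The formal charges on N9 and N1 are gone from the right-hand side. The methyl groups and the cyclopropyl ring stay as drawn on both sides of the arrow.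

The drawing gives connections, and it gives neither distances nor energies. Those have to come from the calculation, and two conventions go down at once. Unless something else is named, barriers are counted from the complex of the two partners and given in electronic energy, in the gas phase, at B3LYP-D3(BJ)/def2-SVP. The bond orders are of Wiberg's kind, in the IAO basis and the charges are IAO charges.

Two gaps must close, C5 to N7 and N9 to C2. How wide are they at a point on the climb, and where does the energy stand there? 24% into the stretch of the path in which the bonds change, the electronic energy at B3LYP-D3(BJ)/def2-SVP in the gas phase stands at 6.8 kcal/mol above the complex of the two partners; C5-N7 is 2.40 Å long (bond order 0.13), N9-C2 is 2.41 Å long (0.16).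

Where, then, does the transition state lie? The transition state comes at 37% of the stretch of the path in which the bonds change.

How high is that point, and what does a second level of theory give? The calculation gives an 8.1 kcal/mol barrier at B3LYP-D3(BJ)/def2-SVP in the gas phase, in electronic energy, above the complex of the two partners. Beside it stands a 9.7 kcal/mol barrier at ωB97M-V/def2-TZVP//B3LYP-D3(BJ)/def2-SVP in the gas phase, in electronic energy, above the complex of the two partners.

How far have the two forming bonds come in bond order at that same point? The two forming bonds have made 24% of their change in bond order at the transition state, on average: by that measure (under 40% early, over 60% late) it is early; where it lies on the way, in per cent of the stretch, is another measure.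

The path has a single stage.

Now back to the two pairs, C5 with N7 and N9 with C2: what do their lengths and bond orders come to towards the end of the stretch? 99% into the stretch of the path in which the bonds change, the electronic energy at B3LYP-D3(BJ)/def2-SVP in the gas phase stands at 46.7 kcal/mol below the complex of the two partners; C5-N7 is 1.45 Å long (bond order 1.01), N9-C2 is 1.49 Å long (0.97). At 99% of that stretch the path is not yet at its end: the energy there lies 9.3 kcal/mol above the minimum at the product end of the path. The computed step carries a -56.0 kcal/mol reaction energy at B3LYP-D3(BJ)/def2-SVP in the gas phase, in electronic energy, between the minima at the two ends of the path.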